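The reaction as drawn, with its reacting atoms labelled, is `[CH:5]#[N+:3][S-:6].CO[C@H](C)[CH:4]=[O:2]>>CO[C@H](C)[C@H:4]1[S:6][N:3]=[CH:5][O:2]1`. The step drawn here, read from left to right, is a 1,3-dipolar cycloaddition of a nitrile sulfide to a carbonyl group. On the left stands the nitrile sulfide, in which C5 carries one hydrogen and a triple bond to N3, and S6 is the terminal atom. N3 bears the formal positive charge and S6 the formal negative charge. Its partner is an aldehyde, with one hydrogen on C4 and a double bond from C4 to O2. The carbon next to C4 bears a methoxy group, a methyl group and a hydrogen, and it is drawn with a defined configuration. The product carries no formal charges and contains a five-membered ring. Two bonds form: C5-O2 joins the nitrile carbon to the carbonyl oxygen, and S6-C4 joins the sulfur to the carbonyl carbon. O2-C4 drops to a single bond, and C5-N3 is a double bond in the product. C4 is a stereocentre in the product, bonded to O2, S6, a hydrogen and the methoxy-bearing carbon. All energies are electronic energies in the gas phase; by reaction energy is meant the difference between the separate, relaxed molecules of the two sides; both levels are run on one set of geometries, from B3LYP-D3(BJ)/def2-SVP. For this step the calculation gives a reaction energy of -37.5 kcal/mol at B3LYP-D3(BJ)/def2-SVP and of -35.0 kcal/mol at B3LYP-D3(BJ)/def2-TZVP: a shift of +2.5 kcal/mol. For this class (63 counted steps), the shift has its median at +2.9 kcal/mol; +2.2 kcal/mol to +3.5 kcal/mol holds eight of ten; this step is among those counted and lies inside that span. Given a further step of the class, add 2.9 kcal/mol to the value at B3LYP-D3(BJ)/def2-SVP, and the result estimates its reaction energy at B3LYP-D3(BJ)/def2-TZVP, usually to within 0.7 kcal/mol, that span's farthest reach from its median; what the margin covers is the shift's spread among the counted steps, not the error of either level. Worked on this step, -37.5 kcal/mol plus 2.9 kcal/mol makes -34.6 kcal/mol, against -35.0 kcal/mol at B3LYP-D3(BJ)/def2-TZVP; 0.4 kcal/mol apart, inside the margin.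

How often such an estimate holds was counted on some computed cases of the class; for further cases it may hold less often.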